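Which bonds have to be made and broken in `[N-:7]=[N+:3]=[O:2].Brc1ccc(C[C:9]#[CH:5])cc1>>Brc1ccc(C[c:9]2[n:7][n:3][o:2][cH:5]2)cc1`, and what stands at the reacting atoms? The step drawn here, read from left to right, is a 1,3-dipolar cycloaddition of nitrous oxide to an alkyne. Two bonds form: O2-C5 joins the oxygen end of nitrous oxide to the alkyne carbon that carries a hydrogen, and N7-C9 joins the nitrogen end to the alkyne carbon that carries a methylene group. The drawing marks no bond as broken. O2-N3 drops to a single bond, and the triple bond C5-C9 becomes a double bond of the new ring. On the left stand two molecules. Nitrous oxide is an open chain of three atoms with N3 in the middle; N7 at one end carries a formal negative charge, N3 a formal positive charge, and O2 at the other end has N3 as its one neighbour. In the alkyne, the methylene group on C9 links the triple bond to a benzene ring, and a bromine atom stands para to that methylene group on the ring. On the right stands one neutral molecule, whose five-membered ring runs O2, N3, N7, C9, C5 and back to O2. One set of geometries, optimised at B3LYP-D3(BJ)/def2-SVP, serves both levels; reaction energies are differences between the separate, relaxed molecules of the two sides; electronic energies in the gas phase are used throughout. From B3LYP-D3(BJ)/def2-SVP to B3LYP-D3(BJ)/def2-TZVP this step's reaction energy goes from -45.1 kcal/mol to -39.8 kcal/mol; that is a shift of +5.3 kcal/mol. Among the 119 steps counted for this class, the shift has a median of +5.8 kcal/mol, eight of ten from +5.3 kcal/mol to +6.3 kcal/mol; this step, one of those counted, lies at the lower end of that span. For a further step of this class, its reaction energy at B3LYP-D3(BJ)/def2-SVP plus 5.8 kcal/mol stands for the one at B3LYP-D3(BJ)/def2-TZVP; 0.5 kcal/mol is the margin (how far that span reaches from its median); the margin tells how well the one level can stand in for the other in this class, not how accurate either is. This step by the rule: -45.1 kcal/mol plus 5.8 kcal/mol comes to -39.3 kcal/mol, against -39.8 kcal/mol at B3LYP-D3(BJ)/def2-TZVP, 0.5 kcal/mol away, inside the margin; taken over unchanged, the value at B3LYP-D3(BJ)/def2-SVP would lie 5.3 kcal/mol from the one at B3LYP-D3(BJ)/def2-TZVP.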